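`COC(=O)C[C:4]#[N+:1][S-:9].c1csc([C:5]#[CH:3])c1`

Which bonds have to be made and broken among C4, N1, S9, C5 and C3 in `COC(=O)C[C:4]#[N+:1][S-:9].c1csc([C:5]#[CH:3])c1>>COC(=O)C[c:4]1[n:1][s:9][cH:3][c:5]1-c1cccs1`?

As drawn, from left to right, this step is a 1,3-dipolar cycloaddition of a nitrile sulfide to an alkyne.

Two bonds form, C4-C5 and S9-C3, and nothing is drawn as broken outright. The answer to the opening question is complete once the two triple bonds are counted in: C4-N1 and C5-C3 are drawn triple on the left and as bonds of a ring on the right.

What are the two molecules on the left? `COC(=O)C[C:4]#[N+:1][S-:9]` is the nitrile sulfide, a chain that ends in the atoms C4, N1 and S9, with a formal positive charge on N1 and a formal negative charge on S9. `[CH:3]#[C:5]c1cccs1` is the alkyne, whose two carbons are C5 and C3.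

What sits at the reacting atoms? C4 carries a methylene group, and that methylene group carries a methyl ester. C5 carries a thiophene ring, bonded through the ring carbon next to the ring sulfur. C3 carries a hydrogen. N1 and S9 carry no substituent.

What stands on the right? The single product `COC(=O)C[c:4]1[n:1][s:9][cH:3][c:5]1-c1cccs1` is an isothiazole, a five-membered ring with nitrogen and sulfur side by side and with no formal charge on any atom. Its ring runs from C4 through N1, S9 and C3 to C5, and the new bond C4-C5 closes it.

Only the level of the energy changes: the geometries are those of B3LYP-D3(BJ)/def2-SVP; all energies are electronic energies in the gas phase; reaction energies are differences between the separate, relaxed molecules of the two sides.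

This step's reaction energy is -72.2 kcal/mol at B3LYP/def2-SVP and -83.0 kcal/mol at B3LYP-D3(BJ)/def2-SVP, a shift of -10.8 kcal/mol.

Within the class, over 396 counted steps, the shift has a median of -8.8 kcal/mol, eight of ten from -10.6 kcal/mol to -7.0 kcal/mol; among those counted, this step lies under that span.

Given a further step of the class, the estimate of the reaction energy at B3LYP-D3(BJ)/def2-SVP is the value at B3LYP/def2-SVP less 8.8 kcal/mol, usually to within 1.8 kcal/mol, that span's farthest reach from its median; it is the shift's spread that the margin measures: how near either level comes to the true value is another matter.

For this step the rule yields -72.2 kcal/mol less 8.8 kcal/mol, that is -81.0 kcal/mol; at B3LYP-D3(BJ)/def2-SVP the calculation gives -83.0 kcal/mol; 2.0 kcal/mol apart, outside the margin.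

How often such an estimate holds was counted on some computed cases of the class; for further cases it may hold less often.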